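`COC(=O)[N-:5]/[N+:2](C)=[N:1]/C.CCO[C:9]#[CH:6]`

Bonds to make: N1-C6 and N5-C9; bonds to take down in order: N1-N2 and C6-C9; all of it in `COC(=O)[N-:5]/[N+:2](C)=[N:1]/C.CCO[C:9]#[CH:6]>>CCO[C:9]1=[CH:6][N:1](C)[N:2](C)[N:5]1C(=O)OC`. As drawn, from left to right, this step is a 1,3-dipolar cycloaddition of an azimine to an alkyne.

Notes on the azimine: the left-hand molecule is an open chain of three nitrogens, N1, N2 and N5. N1 carries a methyl group and is double-bonded to N2. N2 carries another methyl group and the formal positive charge, and it is single-bonded to N5. N5 carries the formal negative charge and a methoxycarbonyl group, attached through the carbonyl carbon. The right-hand molecule is the alkyne, and its two ends differ: C9 carries an ethoxy group through oxygen, and C6 carries one hydrogen.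

Now the pairing. N1 and N5 are the ends of the nitrogen chain, and they take the new bonds; N2, in the middle, takes none. N1 bonds to C6, so the methyl-bearing end of the chain goes onto the hydrogen-bearing carbon. N5 bonds to C9, so the methoxycarbonyl-bearing end goes onto the ethoxy-bearing carbon.

Nothing breaks outright as drawn, and every atom of both molecules stays in the product. N1-N2 drops to a single bond. C6-C9 drops to a double bond. N2-N5 is drawn as a single bond on both sides of the arrow.

What is new in the product is a five-membered ring, closed by N1-C6 and N5-C9, and N2 and N5 are both drawn neutral in it. N1 and N2 each bear a methyl group there, N5 bears the methoxycarbonyl group, C9 bears the ethoxy group, and C6 bears its hydrogen.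

Both barriers count from the separated molecules, at B3LYP-D3(BJ)/def2-SVP in the gas phase, with geometries and harmonic frequencies of that level; in this class two molecules meet at the saddle point. Zero-point energy is what a molecule's vibrations keep at absolute zero; a barrier takes in its change from starting point to saddle point. In electronic energy 5.3 kcal/mol, with zero-point energy 6.3 kcal/mol: this reaction's correction comes to +1.0 kcal/mol. Over 338 counted reactions of the class: a median of +1.0 kcal/mol, +0.7 kcal/mol to +1.3 kcal/mol for four in five. Adding 1.0 kcal/mol to the electronic barrier of each of these reactions gave the one with zero-point energy to within 0.3 kcal/mol in at least four cases in five: the margin to keep. Here: 6.3 kcal/mol by the sum, 6.3 kcal/mol by the calculation: 0.0 kcal/mol apart, inside the margin. With the geometries unchanged, a better level, ωB97M-V/def2-TZVP, gives this step an electronic barrier of 12.9 kcal/mol.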